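`C/[N:7]=[N+:3](\C)[N-:4]C.O=[N+]([O-])[CH:5]=[CH2:9]>>C[N:7]1[N:3](C)[N:4](C)[C@@H:5]([N+](=O)[O-])[CH2:9]1`

`C/[N:7]=[N+:3](\C)[N-:4]C(=O)C(F)(F)F.O=[N+]([O-])[CH:5]=[CH2:9]>>C[N:7]1[N:3](C)[N:4](C(=O)C(F)(F)F)[C@@H:5]([N+](=O)[O-])[CH2:9]1`

The pair shown is made of two reactions of a single class: each time, from left to right as drawn, a 1,3-dipolar cycloaddition of an azimine to an alkene.

One change separates the two: the group on N4 is a methyl group in the methyl member and a trifluoroacetyl group in the trifluoroacetyl member. The bond changes are alike in both members, so I note them once.

Left-hand side: two separate molecules, the azimine and nitroethene. The azimine is an open chain of three nitrogens, N7, N3 and N4, with a methyl group on N7 and another on N3. N7-N3 is drawn as a double bond, N3 has the formal plus charge and N4 the formal minus charge. In nitroethene, C5 carries the nitro group, C9 is the methylene end, and C9-C5 is drawn as a double bond.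

Right-hand side: one molecule, with a five-membered ring running N7, N3, N4, C5, C9 and back to N7. N7-C9 forms and N4-C5 forms. N7-N3 drops to a single bond, and C9-C5 drops to a single bond. The formal charges on N3 and N4 are gone, and C5 is a stereocentre as drawn.

The changed group stands directly on N4, an atom whose bonds change. On the left, N4 is the charged end of the chain; on the right, it is a ring nitrogen next to C5 and N3. The atom attached to N4 is the methyl carbon in the methyl member. In the trifluoroacetyl member it is the carbonyl carbon, with the trifluoromethyl group one atom beyond it.

The four reaction energies are electronic energies, computed for the gas phase; at neither level is a structure relaxed again: reactants and products stand as optimised at B3LYP-D3(BJ)/def2-SVP; both reaction energies are defined alike: the difference between the separate, relaxed molecules of the two sides, with the left-hand side subtracted; lower means further towards the negative; at 1.0 kcal/mol or less apart, two reaction energies are too close to call.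

The methyl member's reaction energy at B3LYP-D3(BJ)/def2-SVP amounts to -36.9 kcal/mol, the trifluoroacetyl member's to -44.4 kcal/mol: a difference of 7.5 kcal/mol, and the trifluoroacetyl member lies lower.

At B3LYP-D3(BJ)/def2-TZVP the reaction energy of the methyl member is -28.0 kcal/mol and that of the trifluoroacetyl member -32.6 kcal/mol; the difference comes to 4.6 kcal/mol, and the lower value belongs to the trifluoroacetyl member.

The difference, the trifluoroacetyl member's reaction energy less the methyl member's, is itself a reaction energy: that of a formal exchange, the trifluoroacetyl member's reaction run forwards and the methyl member's run backwards.

The step from B3LYP-D3(BJ)/def2-SVP to B3LYP-D3(BJ)/def2-TZVP changes the reaction energy of the methyl member by +8.9 kcal/mol and that of the trifluoroacetyl member by +11.8 kcal/mol; that takes the difference from -7.5 kcal/mol to -4.6 kcal/mol: a change of 2.9 kcal/mol.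

For this class the count runs over 300 pairs, which draw on 222 reactions: the median sizes are 10.1 kcal/mol for the shift of a reaction energy and 0.6 kcal/mol for the change of a difference; in eight pairs out of ten the change stays at 1.4 kcal/mol or less; ranking is possible at B3LYP-D3(BJ)/def2-SVP for 235 pairs: at B3LYP-D3(BJ)/def2-TZVP the ranking comes out the same in 212, opposite in 1, too close to call in 22; the pairs counted for the class include this pair.

Looking ahead to the next pair of this class, no correction is applied: the difference at B3LYP-D3(BJ)/def2-SVP is taken over at B3LYP-D3(BJ)/def2-TZVP, and eight times out of ten that misses by 1.4 kcal/mol or less; in 212 of the 235 ranked pairs the lower member stays the same; a difference changes by 0.6 kcal/mol in the median, a reaction energy on its own shifts by 10.1 kcal/mol: at least twice as much; the counts compare one setting with the other and give no verdict on either level.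

Carried over unchanged, this pair's difference would be off by 2.9 kcal/mol, outside the 1.4 kcal/mol allowed; at B3LYP-D3(BJ)/def2-SVP as at B3LYP-D3(BJ)/def2-TZVP, the lower reaction energy belongs to the trifluoroacetyl member.

How often such an estimate holds was counted on some computed cases of the class; for further cases it may hold less often.

On the same geometries the more reliable ωB97M-V/def2-TZVP gives reaction energies of -39.2 kcal/mol for the methyl member and -44.2 kcal/mol for the trifluoroacetyl member.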